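Which bonds have to be made and broken in `[BH3-:7][NH3+:9].FC(F)(F)c1ccc(C[CH:1]=[O:8])cc1>>[BH2:7][NH2:9].FC(F)(F)c1ccc(C[CH2:1][OH:8])cc1`? H9-O8 and H7-C1 form, and H9-N9 and B7-H7 break. C1-O8 drops to a single bond.

As drawn, from left to right, this step is a transfer of two hydrogens from an amine borane to a carbonyl group.

How many molecules enter and leave? Two enter and two leave, and nothing else takes part as drawn.

Which molecule gives up the two hydrogens? It is `[BH3-:7][NH3+:9]`, in which boron B7 is joined to nitrogen N9 and each of these two atoms otherwise carries only hydrogens. B7 bears three hydrogens, H7 among them, and a formal negative charge. N9 bears three hydrogens, H9 among them, and a formal positive charge.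

Which molecule takes them up? It is the aldehyde `[O:8]=[CH:1]Cc1ccc(C(F)(F)F)cc1`. C1 is the carbonyl carbon, doubly bonded to O8, and it also bears one hydrogen and a methylene group. That methylene links C1 to a six-membered benzene ring, and the trifluoromethyl group stands para to the methylene on that ring. O8 is bonded to C1 alone and carries no formal charge.

Where does each hydrogen go? H7 passes from boron to the carbonyl carbon, and H9 passes from nitrogen to the carbonyl oxygen.

What is new in the products? `[OH:8][CH2:1]Cc1ccc(C(F)(F)F)cc1` is a primary alcohol: C1 now bears two hydrogens, the former H7 one of them, and O8 bears the former H9 as a hydroxyl group. `[BH2:7][NH2:9]` is the other product, with B7 and N9 at two hydrogens each and with neither formal charge left.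

Geometries from B3LYP-D3(BJ)/def2-SVP; on them electronic energies in the gas phase, barriers from the complex of the two partners. From the separated molecules this step's barrier at B3LYP-D3(BJ)/def2-SVP reads -6.0 kcal/mol: the minus sign means that the saddle point lies below them; they first bind to a complex 14.8 kcal/mol below them, and from that complex the barriers here are counted. Keep basis-set superposition in mind: with a double-zeta basis, partners that sit close use each other's basis functions, so the complex and the saddle point both come out a few kcal/mol too low relative to the separated molecules.

At B3LYP-D3(BJ)/def2-SVP this step's barrier is 8.8 kcal/mol, at ωB97M-V/def2-TZVP 12.9 kcal/mol: a move by +4.1 kcal/mol. The 155 steps of its class computed alike show +3.4 kcal/mol in the median for that change, eight of ten between +2.4 kcal/mol and +4.3 kcal/mol: this step lies inside that span. What to allow for on a next step of this class computed alike: 1.0 kcal/mol around the barrier at B3LYP-D3(BJ)/def2-SVP with the class's median added, as in eight of ten or more of these steps. For this step too the sum came within the allowance: 12.2 kcal/mol, 0.7 kcal/mol from its barrier at ωB97M-V/def2-TZVP; without the median added the miss is 4.1 kcal/mol; this step is one of the 155 steps counted.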